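`Cl[c:3]1o[cH:4][cH:8][cH:5]1.c1csc([CH:1]=[O:6])c1`

Student: I have two furans, one with a chloro group on C3 and one with a methoxy group on C3, and both react with the same aldehyde. What does that one group change?

Tutor: What, at the transition state, goes with the barrier of each member? Let us begin with the drawn reactions. The chloro member is `Cl[c:3]1o[cH:4][cH:8][cH:5]1.c1csc([CH:1]=[O:6])c1>>Cl[C@:3]12O[C@H:4]([CH:8]=[CH:5]1)[C@H:1](c1cccs1)[O:6]2`, and the methoxy member is `CO[c:3]1o[cH:4][cH:8][cH:5]1.c1csc([CH:1]=[O:6])c1>>CO[C@@:3]12O[C@@H:4]([CH:8]=[CH:5]1)[C@@H:1](c1cccs1)[O:6]2`. The aldehyde is `[O:6]=[CH:1]c1cccs1` in both: C1 carries the thiophene ring and is double-bonded to O6. In the furan ring, C3 and C4 are the two carbons joined to the ring oxygen, and C5 and C8 complete the ring.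

Two bonds form, C4-C1 and C3-O6. C8-C5 rises to a double bond, and C1-O6 drops to a single bond. The reacting atoms form a ring of six atoms, endo in both members. The group sits directly on C3, an atom that gains a bond, while C4 carries a hydrogen in both members.

That leaves four questions. What does the group do to the barrier? How far has C3-O6 come in each member? Does C4-C1 respond to the change? Where does each step end?

What follows is electronic energy at ωB97M-V/def2-TZVP on geometries from B3LYP-D3(BJ)/def2-SVP in the gas phase wherever nothing else is named, with each barrier counted from the separated molecules. In the calculation, going from the methoxy member to the chloro member raises the barrier in electronic energy above the separated molecules at ωB97M-V/def2-TZVP//B3LYP-D3(BJ)/def2-SVP in the gas phase by 9.0 kcal/mol, from 16.7 kcal/mol to 25.7 kcal/mol.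

Now we can look at the transition states. By bond order is meant the Wiberg bond order in the IAO basis, by charge the IAO charge, at B3LYP-D3(BJ)/def2-SVP. As for the position on the path, the transition state is central in both members.

The bond to ask about next is the one that forms at the changed atom, C3-O6. Here, the share of its change in bond order that C3-O6 has made at the transition state of the methoxy member, 33%, is smaller than that at the transition state of the chloro member, 42%. Within the methoxy member, C4-C1 is further along than C3-O6 at the transition state of the methoxy member.

Now take the other new bond and its two carbons. The computed structures give this result: the two members are about the same in the share of its change in bond order that C4-C1 has made, the charge on C4 and the charge on C1, all at the transition state.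

Where does each step end? The chloro member closes to `Cl[C@@:3]12[CH:5]=[CH:8][C@@H:4](O1)[C@H:1](c1cccs1)[O:6]2`, and the methoxy member closes to `CO[C@:3]12[CH:5]=[CH:8][C@H:4](O1)[C@@H:1](c1cccs1)[O:6]2`. Both products are bicyclic, with the thiophene ring on C1. For the two ends of the path, the reaction energy in electronic energy between the separate, relaxed molecules of the two sides at ωB97M-V/def2-TZVP//B3LYP-D3(BJ)/def2-SVP in the gas phase for the chloro member, 3.1 kcal/mol, is higher than that for the methoxy member, -2.4 kcal/mol.

Back at the transition state, consider the two atoms of the bond C3-O6. Turning to the atom that bears the group, the charge on C3 at the transition state of the chloro member, 0.28 e, is more negative than that at the transition state of the methoxy member, 0.49 e. Its partner in the new bond is the aldehyde oxygen, and the charge on O6 at the transition state of the chloro member, -0.48 e, is more positive than that at the transition state of the methoxy member, -0.55 e.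

Does the charge on O6 at the transition state go along with the barrier here?

In this pair the lower barrier in electronic energy above the separated molecules at ωB97M-V/def2-TZVP//B3LYP-D3(BJ)/def2-SVP in the gas phase goes with the more negative charge on O6 at the transition state.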